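`FC(F)(F)[C:9]#[N+:4][S-:7].C1C[C:5](=[O:2])CCO1`

A trifluoromethyl group sits on C9 and a methylene group stands on each side of C5 in the reaction as drawn: `FC(F)(F)[C:9]#[N+:4][S-:7].C1C[C:5](=[O:2])CCO1>>FC(F)(F)[C:9]1=[N:4][S:7][C:5]2(CCOCC2)[O:2]1`. The step drawn here, read from left to right, is a 1,3-dipolar cycloaddition of a nitrile sulfide to a carbonyl group.

What is the nitrile sulfide made of? Its heavy-atom chain runs through the trifluoromethyl carbon, C9, N4 and S7. C9-N4 is drawn as a triple bond. N4 carries a formal positive charge and S7 a formal negative charge. S7 is a terminal atom, bonded to N4 alone, and C9 carries the trifluoromethyl group as its one substituent.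

What is the other molecule? It is a ketone built into a six-membered ring of five carbons and one oxygen. C5 is the carbonyl carbon, double-bonded to O2, and it has no hydrogen. A chain of two methylene groups links C5 to the ring oxygen on either side, and that ether oxygen takes no part in the change.

Which atoms pair up? The carbon end of the nitrile sulfide, C9, pairs with the carbonyl oxygen O2, and the sulfur end, S7, pairs with the carbonyl carbon C5. So C9-O2 forms and S7-C5 forms, and these are the new bonds of the step. Within the two molecules, C9-N4 drops to a double bond and O2-C5 drops to a single bond. The nitrogen-sulfur bond stays in place.

What is new in the product? It holds a new five-membered ring, which shares one carbon with the old six-membered ring. The members of the new ring are C9, N4, S7, C5 and O2. C5 now bears S7, O2 and its two methylene groups. C9 bears O2, the trifluoromethyl group and a double bond to N4. N4 and S7 are now neutral as drawn.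

In this class two molecules meet at the saddle point; level, geometries and harmonic frequencies: B3LYP-D3(BJ)/def2-SVP; ideal gases, 298.15 K, 1 atm each; barriers count from the separated molecules. From electronic to Gibbs free energy a barrier adds three changes: zero-point energy, thermal enthalpy, and entropy times minus the temperature. 3.8 kcal/mol in electronic energy, 17.8 kcal/mol in free energy: a correction of +14.0 kcal/mol. By itself the entropy term is +13.4 kcal/mol: two molecules that moved freely are one unit at the saddle point, and that motion is now vibration. Over 42 counted reactions of the class: a median of +13.8 kcal/mol, +12.3 kcal/mol to +15.1 kcal/mol for four in five; here it lies inside that range. For a further reaction of the class: its electronic barrier plus 13.8 kcal/mol, margin 1.5 kcal/mol: enough in at least four of five counted reactions. Here: 3.8 kcal/mol plus 13.8 kcal/mol makes 17.6 kcal/mol, against 17.8 kcal/mol computed: 0.2 kcal/mol apart, inside the margin.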